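`COc1cccc([C@@H:8]2[CH:2]=[CH:7][CH2:3][S@:5](=O)[O:4]2)c1>>COc1cccc(/[CH:8]=[CH:2]\[CH:7]=[CH2:3])c1.O=[S:5]=[O:4]`

`O=[N+]([O-])c1cccc([C@H:8]2[CH:2]=[CH:7][CH2:3][S@@:5](=O)[O:4]2)c1>>O=[N+]([O-])c1cccc(/[CH:8]=[CH:2]\[CH:7]=[CH2:3])c1.O=[S:5]=[O:4]`

Each of the two reactions drawn here, read from left to right, is a retro-hetero-Diels-Alder loss of sulfur dioxide from a sultine to a diene.

The single change between the two structures lies on the aryl ring: the 3-methoxyphenyl member carries a methoxy group at the position where the 3-nitrophenyl member carries a nitro group. Each reactant is a sultine whose ring has six atoms, running from C8 through C2, C7, C3, S5 and O4 and back to C8. C8 bears one hydrogen and the aryl ring, C2 and C7 share the ring's double bond, and C3 is a methylene carbon. S5 bears a second oxygen outside the ring, besides the ring oxygen O4.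

The bond changes are the same in both reactions. Two bonds break, C3-S5 and C8-O4. C2-C8 rises to a double bond, C3-C7 rises to a double bond, C7-C2 drops to a single bond, and O4-S5 rises to a double bond.

The changed group stands on no labelled atom and on no neighbour of one. C8 holds the aryl ring, and the methoxy or nitro group sits meta to that attachment, further off from the reacting atoms. Each reaction gives two products. One is sulfur dioxide, made up of S5, O4 and the oxygen from outside the ring. The other is a diene with the chain C8, C2, C7, C3, which keeps the substituted aryl ring on C8.

Each structure is the one optimised at B3LYP-D3(BJ)/def2-SVP, whatever the level of its energy; two barriers that lie 1.0 kcal/mol or less apart count as too close to call; the zero of both barriers is the reactant at its lowest located minimum; the kind of energy and the medium stay the same throughout: electronic energy, in the gas phase. Each member's transition state is the exo one; the endo paths are not compared here.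

The barriers at M06-2X/def2-TZVP are 25.8 kcal/mol for the 3-methoxyphenyl member and 26.6 kcal/mol for the 3-nitrophenyl member: 0.8 kcal/mol apart, and so too close to call.

At ωB97M-V/def2-TZVP one finds a barrier of 25.6 kcal/mol for the 3-methoxyphenyl member and of 26.8 kcal/mol for the 3-nitrophenyl member, a gap of 1.2 kcal/mol with the 3-methoxyphenyl member as the lower.

Going from M06-2X/def2-TZVP to ωB97M-V/def2-TZVP, the barrier of the 3-methoxyphenyl member moves by -0.2 kcal/mol, that of the 3-nitrophenyl member by +0.2 kcal/mol; with its sign, as the 3-nitrophenyl member's barrier less the 3-methoxyphenyl member's, the gap reads +0.8 kcal/mol and then +1.2 kcal/mol: a move of 0.4 kcal/mol.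

Among 240 counted pairs that 221 reactions of the class form, a gap moves by 0.2 kcal/mol in the median where a barrier moves by 0.3 kcal/mol (sizes alone), and by 0.5 kcal/mol or less in eight pairs of ten; 110 of the pairs have a gap that is called at M06-2X/def2-TZVP: at ωB97M-V/def2-TZVP the order is kept in 98 of these, turned round in none and too close to call in 12; this pair is among those counted.

Where a further pair of the class comes in, what the gap is at M06-2X/def2-TZVP serves as the estimate at ωB97M-V/def2-TZVP, and eight of ten stay within 0.5 kcal/mol of that; a single barrier moves further, though by less than twice as much: 0.3 kcal/mol in the median against 0.2 kcal/mol; none of these numbers says how accurate either level is.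

With 0.4 kcal/mol, the move of this pair's gap lies within the allowance of 0.5 kcal/mol; at M06-2X/def2-TZVP the two are too close to call; at ωB97M-V/def2-TZVP the 3-methoxyphenyl member has the lower barrier.

How often such an estimate holds was counted on some computed cases of the class; for further cases it may hold less often.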